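Let us look at what sits around the reacting atoms in `C[N:3]=[C:8]=[N:5]c1ccco1.C[C:9](=[O:10])[OH:6]>>C/[N:3]=[C:8](/[NH:5]c1ccco1)[O:10][C:9](C)=[O:6]`. N3 carries a methyl group, N5 carries a furan ring, and C8 stands between these two nitrogens. In the acid, C9 carries a methyl group, the carbonyl oxygen O10 and the hydroxyl oxygen O6, and O6 holds H6. As drawn, from left to right, this step is an addition of a carboxylic acid to a carbodiimide over a ring of six, giving the O-acylisourea. From the drawing we can read that N5-H6 and C8-O10 form and that O6-H6 breaks. As drawn, N5-C8 drops to a single bond, O10-C9 drops to a single bond, and C9-O6 rises to a double bond.

The forecaster reasoned that C8 should be strongly electrophilic and that O10 should attack it easily. Handing the acidic H6 to the lone pair of N5 should cost little. The furan ring on N5 should weaken that nitrogen as a proton acceptor. The same ring should also sharpen C8 as an electrophile. The forecaster judged the net effect to be small. From these arguments the forecaster guessed a figure for the barrier. The forecaster reasoned that H6 should start close to N5 and move ahead of the closure at C8. Taking up H6 should make C8 more cationic and pull O10 in. The forecaster pictured a central transition state. The two motions should flow into one another in a single stage.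

Two conventions go on the board. Unless something else is named, an energy here is an electronic energy at B3LYP-D3(BJ)/def2-SVP in the gas phase, and a barrier is counted from the complex of the two partners. Also, the bond orders are of Wiberg's kind, in the IAO basis.

Look at H6 between O6 and N5, and at O10 facing C8. 27% into the stretch of the path in which the bonds change, the electronic energy at B3LYP-D3(BJ)/def2-SVP in the gas phase stands at 12.1 kcal/mol above the complex of the two partners; N5-H6 is 1.53 Å long (bond order 0.21), C8-O10 is 2.16 Å long (0.12), O6-H6 is 1.02 Å long (0.64).

Where does the transition state lie? The transition state lies at 42% of the stretch of the path in which the bonds change.

How high is it? We get a 20.2 kcal/mol barrier in electronic energy above the complex of the two partners at ωB97M-V/def2-TZVP//B3LYP-D3(BJ)/def2-SVP in the gas phase. Beside it stands an 18.1 kcal/mol barrier in electronic energy above the complex of the two partners at B3LYP-D3(BJ)/def2-SVP in the gas phase. The blind forecast of 15.0 kcal/mol for the barrier in electronic energy above the complex of the two partners at B3LYP-D3(BJ)/def2-SVP in the gas phase came out 3.1 kcal/mol too low.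

What of the three bonds at that saddle point? The blind forecast that the transition state would be central holds: the three forming and breaking bonds have made 47% of their change in bond order at the transition state, on average: by that measure (under 40% early, over 60% late) it is central; where it lies on the way, in per cent of the stretch, is another measure.

Do N5-H6 and O6-H6 change one after the other? Along the path N5-H6 and O6-H6 change together.

Now N5-H6 against C8-O10. At the transition state, N5-H6 is further along than C8-O10. The blind forecast that N5-H6 would change before C8-O10 along the path has the numbers leaning in its favour: they put N5-H6 ahead, though not by enough on every measure for a firm call.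

The forecast that the path would run in one stage holds: the path has a single stage.

Now O10 on C8, with the former H6 on N5. 99% into the stretch of the path in which the bonds change, the electronic energy at B3LYP-D3(BJ)/def2-SVP in the gas phase stands at 2.6 kcal/mol above the complex of the two partners; N5-H6 is 1.02 Å long (bond order 0.79), C8-O10 is 1.44 Å long (0.88), O6-H6 is 1.71 Å long (0.09).

The point at 99% of that stretch is not the path's end: its energy stands 3.6 kcal/mol above the minimum at the product end of the path. For the step, the calculation gives a -1.0 kcal/mol reaction energy in electronic energy between the minima at the two ends of the path at B3LYP-D3(BJ)/def2-SVP in the gas phase.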